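Let us start with the drawings, and keep your eye on the labels. One partner is `C1CC1[N+:7](=[CH2:8])[O-:5]`. Its nitrogen, N7, carries a positive formal charge and a three-membered carbon ring; O5 sits on N7 with a negative formal charge, and C8 is a methylene end joined to N7 by a double bond. The other partner is `c1coc([C:6]#[CH:1])n1`. Its triple bond runs from C1, which carries one hydrogen, to C6, and C6 carries a five-membered ring with one oxygen and one nitrogen in it. That ring is attached through its carbon between those two ring atoms. So you now have the group on each reacting atom: the three-membered ring on N7, right next to C8 and O5, the five-membered ring on C6, and a lone hydrogen on C1.

Here is the whole step with its labels: `C1CC1[N+:7](=[CH2:8])[O-:5].c1coc([C:6]#[CH:1])n1>>c1coc([C:6]2=[CH:1][CH2:8][N:7](C3CC3)[O:5]2)n1`. The step drawn here, read from left to right, is a 1,3-dipolar cycloaddition of a nitrone to an alkyne.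

Compare the two sides atom by atom. C8 is joined to C1 on the right and O5 to C6, so two bonds form, and a five-membered ring closes through C6, C1, C8, N7 and O5. C8-N7 drops to a single bond. C1-C6 is triple on the left and double on the right.

Two conventions before we walk the path. Unless something else is named, barriers are counted from the complex of the two partners and given in electronic energy, in the gas phase, at B3LYP-D3(BJ)/def2-SVP. By bond order is meant the Wiberg bond order in the IAO basis, by charge the IAO charge.

Now put your eye on C8 and C1, and on O5 and C6. 26% of the way along the stretch of the path in which the bonds change, the electronic energy at B3LYP-D3(BJ)/def2-SVP in the gas phase lies 11.3 kcal/mol above the complex of the two partners; C8-C1 measures 2.15 Å (bond order 0.31), O5-C6 measures 2.45 Å (0.15).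

Where does the transition state lie? The transition state comes at 32% of the stretch of the path in which the bonds change.

How high is that point? The calculation finds a barrier that comes to 11.8 kcal/mol in electronic energy above the complex of the two partners at B3LYP-D3(BJ)/def2-SVP in the gas phase. Beside it stands a barrier that comes to 16.8 kcal/mol in electronic energy above the complex of the two partners at ωB97M-V/def2-TZVP//B3LYP-D3(BJ)/def2-SVP in the gas phase.

How far have the two forming bonds come at the transition state? The two forming bonds have made 30% of their change in bond order at the transition state, on average: by that measure (under 40% early, over 60% late) it is early; where it lies on the way, in per cent of the stretch, is another measure.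

Which of the two has come further there, C8-C1 or O5-C6? At the transition state, C8-C1 is further along than O5-C6.

And do you see the bonds change together or one after the other? Along the path C8-C1 changes before O5-C6.

Now read C8-C1 and O5-C6 again. 74% of the way along the stretch of the path in which the bonds change, the electronic energy at B3LYP-D3(BJ)/def2-SVP in the gas phase lies 6.9 kcal/mol below the complex of the two partners; C8-C1 measures 1.56 Å (bond order 0.93), O5-C6 measures 1.89 Å (0.61). The path goes on beyond the point at 74% of that stretch: the energy there is still 34.4 kcal/mol above the minimum at the product end of the path. The calculation gives a reaction energy of -41.3 kcal/mol in electronic energy between the minima at the two ends of the path at B3LYP-D3(BJ)/def2-SVP in the gas phase.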